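Which bonds must be made and which broken, between which labelled atoms, in the step `[CH2:2]=[O+:6][O-:7].C[Si](C)(C)O[CH:5]=[CH2:3]>>C[Si](C)(C)O[C@H:5]1[CH2:2][O:6][O:7][CH2:3]1`?

As drawn, from left to right, this step is a 1,3-dipolar cycloaddition of a carbonyl oxide to an alkene.

C2-C5 and O7-C3 are the two bonds to be made: each joins an end of the carbonyl oxide to a carbon of the alkene. No atom leaves either partner, and no bond is broken outright. What is given up is one bond of each of two double bonds: C2-O6 drops to a single bond, and C5-C3 drops to a single bond. In the carbonyl oxide, C2 carries two hydrogens, O6 bears the formal positive charge, and O7, bonded to O6, bears the formal negative charge. In the alkene, C5 carries one hydrogen and the trimethylsiloxy group, joined through its oxygen, and C3 is a methylene end with two hydrogens. The right side is one neutral molecule, a saturated ring of five atoms, three carbons and two oxygens, with a trimethylsiloxy group as its one substituent. Read round the ring, C5 is bonded to C2, C2 to O6, O6 to O7, O7 to C3, and C3 to C5. C5 is drawn with a stereo mark but is not a stereocentre, as its ring branches differ only in their labels; the formal charges on O6 and O7 are gone.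

By reaction energy is meant the difference between the separate, relaxed molecules of the two sides; both levels are run on one set of geometries, from B3LYP-D3(BJ)/def2-SVP; the comparison is of electronic energies in the gas phase. At B3LYP/def2-SVP this step's reaction energy is -59.0 kcal/mol; at B3LYP-D3(BJ)/def2-SVP it is -64.9 kcal/mol: a shift of -5.9 kcal/mol. In this class, with 241 steps counted, the same change of level shifts the reaction energy by -5.2 kcal/mol in the median, by -6.5 kcal/mol to -4.5 kcal/mol in eight of ten; this step, one of those counted, lies inside that span. For a further step in this class, the class's rule gives that step's reaction energy at B3LYP-D3(BJ)/def2-SVP as the one at B3LYP/def2-SVP less 5.2 kcal/mol, allowing 1.3 kcal/mol (how far that span reaches from its median); that margin is on the change of level alone. Applied to this step, the rule turns -59.0 kcal/mol into -64.2 kcal/mol (less 5.2 kcal/mol); at B3LYP-D3(BJ)/def2-SVP the calculation gives -64.9 kcal/mol; the two values lie 0.7 kcal/mol apart, inside the margin.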